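How high is the barrier of this step, and what does its transition state look like?

Let us start with what the forecaster could see: the structures, the bonds that change, the level and the medium, and no number of the calculation. The step itself is `Cl[C:3](=[CH2:8])[CH:5]=[O:9].CCO[CH:1]=[C:6](C)C>>CCO[C@@H:1]1[O:9][CH:5]=[C:3](Cl)[CH2:8][C:6]1(C)C`. The step drawn here, read from left to right, is a hetero-Diels-Alder reaction of a heterodiene with an alkene. Partner A is `[CH2:8]=[C:3](Cl)[CH:5]=[O:9]`, which bears C3, C5, C8 and O9, and partner B is `CCO[CH:1]=[C:6](C)C`, which bears C1 and C6. In the drawing, C8 bonds to C6 and O9 bonds to C1, so a six-membered ring closes. The chlorine stays on C3, the ethoxy group on C1 and the two methyl groups on C6.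

The forecaster reasoned that the carbonyl and the chlorine would make partner A electron-poor, and that the ethoxy group would make partner B electron-rich. It reasoned that C6 would therefore attack C8 first, and that the O9-C1 bond would lag and stay long. The forecaster thought the two methyl groups on C6 would keep the C8-C6 bond somewhat longer than without them and raise the barrier slightly. It expected the match of the two partners to hold that barrier down. The forecaster concluded that the transition state would be early because the second bond would be hardly begun and the ring still open. From all this it guessed a figure for the barrier and a length for each forming bond.

Now take those two bonds one at a time. The optimised structure has C8-C6 at 1.90 Å at the transition state. The forecast of 2.15 Å for C8-C6 came out 0.25 Å too long. At the oxygen end of the ring, the same structure has O9-C1 at 2.60 Å. On that distance, the forecast of 2.75 Å for O9-C1 came out 0.15 Å too long, which counts as a hit. For scale, the finished ring has C8-C6 at 1.55 Å at the product end of the path and O9-C1 at 1.44 Å.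

How far have the bonds come? By bond order is meant the Wiberg bond order in the IAO basis, by charge the IAO charge, at B3LYP-D3(BJ)/def2-SVP. The saddle point carries C8-C6 with a bond order of 0.55 at the transition state and O9-C1 with a bond order of 0.14. Two bonds drawn double in the partners stand there with C5-O9 with a bond order of 1.55 and C6-C1 with a bond order of 1.30. As progress, C8-C6 has covered 57% of the way to its product bond order, and O9-C1 has covered 15% of the way to its product bond order. The two forming bonds have made 36% of their change in bond order on average. The blind forecast that the transition state would be early holds: the transition state is early. The path runs in one stage, and along the path C8-C6 changes before O9-C1.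

Charge moves as well: partner B has given up 0.37 e of charge at the transition state. Among the frontier orbitals, the gap from the HOMO of partner B to the LUMO of partner A at B3LYP-D3(BJ)/def2-SVP, 3.3 eV, is smaller than the gap from the HOMO of partner A to the LUMO of partner B at B3LYP-D3(BJ)/def2-SVP, 8.6 eV.

That brings us to the energy. Unless something else is named, barriers are counted from the complex of the two partners and given in electronic energy, in the gas phase, at B3LYP-D3(BJ)/def2-TZVP//B3LYP-D3(BJ)/def2-SVP. Bending the partners into their transition-state shapes has a price: the electronic distortion energy of partner B at B3LYP-D3(BJ)/def2-SVP in the gas phase, 14.8 kcal/mol, is smaller than that of partner A, 17.9 kcal/mol. Against that price stands an electronic interaction energy of -25.3 kcal/mol between the two distorted partners at the transition state at B3LYP-D3(BJ)/def2-SVP in the gas phase. Over the whole path, the calculation gives a reaction energy of -21.0 kcal/mol in electronic energy between the minima at the two ends of the path at B3LYP-D3(BJ)/def2-TZVP//B3LYP-D3(BJ)/def2-SVP in the gas phase. A first figure for the climb is a barrier of 7.5 kcal/mol in electronic energy above the separated molecules at B3LYP-D3(BJ)/def2-SVP in the gas phase. The figure you asked about is a barrier of 18.3 kcal/mol in electronic energy above the complex of the two partners at B3LYP-D3(BJ)/def2-TZVP//B3LYP-D3(BJ)/def2-SVP in the gas phase. The blind forecast of 17.0 kcal/mol for the barrier in electronic energy above the complex of the two partners at B3LYP-D3(BJ)/def2-TZVP//B3LYP-D3(BJ)/def2-SVP in the gas phase came out 1.3 kcal/mol too low, which counts as a hit. With the geometries unchanged, a better level, ωB97M-V/def2-TZVP, gives this step a barrier of 20.5 kcal/mol above the complex of the two partners and a reaction energy of -30.0 kcal/mol.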